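The forecaster could see the drawn structures, the bonds that change and the setting of the calculation; it could see no energy, no length and no bond order. The reaction is `C[C:8]1=[CH:3][CH:7]=[CH:4]C1.C[N:9]=[O:6]>>C[C@:8]12C[C@H:4]([CH:7]=[CH:3]1)[O:6][N:9]2C`. In it, partner A is `C[C:8]1=[CH:3][CH:7]=[CH:4]C1`, which bears C3, C4, C7 and C8, and partner B is `C[N:9]=[O:6]`, which bears O6 and N9. Partner A is a five-membered ring that holds a diene running from C8 through C3 and C7 to C4, and C8 bears a methyl group. Partner B is a nitrogen-oxygen double bond with a methyl group on N9. As drawn, two bonds form: C8-N9 closes at the methyl-bearing end of the diene, and C4-O6 closes at the other end. The reacting atoms make up a ring of six at the transition state, which has the exo shape.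

The forecaster reasoned that the ring already fixes the diene in the arrangement needed for the addition, and that no cost of turning into shape would have to be paid. It thought that the nitroso group should be a strongly electrophilic reaction partner. The forecaster concluded that both points should give a low barrier. As to the two new bonds, the forecaster argued that the end where N9 meets C8 carries a methyl group on each atom, and it mistook nitrogen for the less electrophilic end of the nitroso group, when nitrogen is in fact the more electrophilic end. The forecaster judged that the oxygen end should be small and strongly polarised, and that it would meet an unsubstituted carbon. It therefore expected the carbon-oxygen contact to be the shorter one and the carbon-nitrogen contact to be clearly longer. The forecaster assumed a strongly exothermic reaction with a low barrier, and it expected an early transition state with long forming bonds.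

The geometry comes before the energy. At the methyl-bearing end of the diene the optimised saddle point has a C8-N9 distance of 1.84 Å at the transition state. On this length, the forecast of 2.32 Å for C8-N9 came out 0.48 Å too long. The unsubstituted end shows a C4-O6 distance of 2.29 Å. The forecast of 2.05 Å for C4-O6 came out 0.24 Å too short.

How far each bond has come is a matter of bond orders, and here bond orders are Wiberg bond orders in the IAO basis and charges are IAO charges, at B3LYP-D3(BJ)/def2-SVP. By this count C8-N9 has made 59% of its change in bond order at the transition state, whereas C4-O6 has made 33% of its change in bond order. Over the pair, the two forming bonds have made 46% of their change in bond order on average. Regarding the place of the saddle point on the path, the blind forecast that the transition state would be early does not hold: the transition state is central. Electron density also moves between the two molecules: partner B has taken up 0.24 e of charge at the transition state.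

What remains is the height of the saddle point. For this, energies are given in electronic energy at ωB97X-D/def2-TZVP//B3LYP-D3(BJ)/def2-SVP in the gas phase, unless something else is named, and a barrier is counted from the separated molecules. The choice of functional matters for the value: the calculation yields a barrier of 15.0 kcal/mol in electronic energy above the separated molecules at PBE0-D3(BJ)/def2-TZVP//B3LYP-D3(BJ)/def2-SVP in the gas phase. A second functional puts it at a barrier of 22.0 kcal/mol in electronic energy above the separated molecules at M06-2X/def2-TZVP//B3LYP-D3(BJ)/def2-SVP in the gas phase. The reference value is a barrier of 22.3 kcal/mol in electronic energy above the separated molecules at ωB97X-D/def2-TZVP//B3LYP-D3(BJ)/def2-SVP in the gas phase. For the energy, the blind forecast of 9.5 kcal/mol for the barrier in electronic energy above the separated molecules at ωB97X-D/def2-TZVP//B3LYP-D3(BJ)/def2-SVP in the gas phase came out 12.8 kcal/mol too low.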